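The 4-chlorophenyl member is drawn as `CC[C:1](=[O:2])/[CH:9]=[C:6](/C)[O:8][C:7](=O)c1ccc(Cl)cc1>>CC/[C:1]([O:2][C:7](=O)c1ccc(Cl)cc1)=[CH:9]/[C:6](C)=[O:8]`, the cyclopropyl member as `CC[C:1](=[O:2])/[CH:9]=[C:6](/C)[O:8][C:7](=O)C1CC1>>CC/[C:1]([O:2][C:7](=O)C1CC1)=[CH:9]/[C:6](C)=[O:8]`. As drawn, from left to right, either reaction is a 1,5-shift of an acyl group between the two oxygens of an enol ester of a 1,3-dicarbonyl compound.

Both reactants share one frame. An ethyl group stands on the ketone carbon C1, which carries O2 as its carbonyl oxygen; C1 is bonded to C9, a carbon with one hydrogen, and C9 is joined by a double bond to C6, which bears a methyl group and the ester oxygen O8. O8 links C6 to the acyl carbon C7, and C7 carries a carbonyl oxygen of its own and the varied group. In either reaction O2-C7 forms and O8-C7 breaks, and the acyl group passes from O8 to O2. In the chain between these two oxygens, O2-C1 drops to a single bond, C1-C9 rises to a double bond, C9-C6 drops to a single bond and C6-O8 rises to a double bond. One group differs between the members, and it sits directly on C7, the atom that exchanges one oxygen partner for the other. In the 4-chlorophenyl member it is a benzene ring bonded to C7 through one ring carbon, with chlorine at the ring position opposite that carbon; in the cyclopropyl member it is a ring of three carbons, likewise bonded to C7 through one ring carbon. Each product is again an enol ester: C1 holds the ethyl group and O2, which bears the acyl group, and C6 is a ketone carbon with O8 as its carbonyl oxygen.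

A barrier means, for both members, the height above the reactant at its lowest located minimum; a gap is called only where it is larger than 1.0 kcal/mol; the numbers compared are electronic energies in the gas phase; the energies at both levels rest on the geometries optimised at B3LYP-D3(BJ)/def2-SVP. At B3LYP-D3(BJ)/def2-SVP one finds a barrier of 15.4 kcal/mol for the 4-chlorophenyl member and of 14.3 kcal/mol for the cyclopropyl member: the two lie 1.1 kcal/mol apart, and the cyclopropyl member has the lower barrier. For the 4-chlorophenyl member the barrier at B3LYP-D3(BJ)/def2-TZVP is 15.1 kcal/mol, for the cyclopropyl member it is 14.0 kcal/mol; between the two lies a gap of 1.1 kcal/mol, the cyclopropyl member being the lower. With the change of level the 4-chlorophenyl member's barrier moves by -0.3 kcal/mol and the cyclopropyl member's by -0.3 kcal/mol; the gap, the cyclopropyl member's barrier less the 4-chlorophenyl member's, stays at -1.1 kcal/mol: unchanged to the tenth. With 311 pairs of 235 reactions of this class counted, the median size of a barrier's move is 0.3 kcal/mol, that of a gap's move 0.3 kcal/mol; 0.7 kcal/mol or less is the move of eight gaps in ten; the order that is called at B3LYP-D3(BJ)/def2-SVP, in 175 pairs, stands at B3LYP-D3(BJ)/def2-TZVP in 144, is turned round in none and is too close to call in 31; this pair is among those counted. Where a further pair of the class comes in, the estimate of the gap at B3LYP-D3(BJ)/def2-TZVP is the gap at B3LYP-D3(BJ)/def2-SVP, to within 0.7 kcal/mol in eight cases of ten; a single barrier moves no further here than a gap: 0.3 kcal/mol in the median against 0.3 kcal/mol; these numbers leave aside how near either level comes to the truth. For this pair the gap's move is 0.0 kcal/mol: within the 0.7 kcal/mol that covers eight cases of ten; and the order stands: the lower barrier is the cyclopropyl member's at B3LYP-D3(BJ)/def2-SVP and at B3LYP-D3(BJ)/def2-TZVP.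

How often such an estimate holds was counted on some computed cases of the class; for further cases it may hold less often.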